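The question: what path does the reaction `c1ccc([C:3]#[N+:9][S-:8])cc1.CC(C)[C:6]#[CH:7]>>CC(C)[c:6]1[s:8][n:9][c:3](-c2ccccc2)[cH:7]1` take, and how high is its barrier?

Two bonds have to be made, C3-C7 and S8-C6, and no bond is drawn as breaking outright. The reactant `[S-:8][N+:9]#[C:3]c1ccccc1` is a chain of three atoms, C3, N9 and S8, with C3 triply bonded to N9 and N9 singly bonded to S8. N9 bears the formal positive charge and S8 the formal negative one. C3 carries the phenyl group. In the second reactant, `[CH:7]#[C:6]C(C)C`, C6 and C7 are joined by a triple bond; C6 carries the isopropyl group and C7 carries a hydrogen. The two ends of the chain, C3 and S8, are the atoms that take up the new bonds, C3 at C7 and S8 at C6. The bonds C3-N9 and C7-C6 stay in place as links of the new ring, and in the product, `CC(C)[c:6]1[cH:7][c:3](-c2ccccc2)[n:9][s:8]1`, neither is drawn as a triple bond. The product holds a five-membered ring of one sulfur, one nitrogen and three carbons, with the phenyl and isopropyl groups as its two substituents. The ring carbon with the isopropyl group is bonded to sulfur, and the ring carbon with the phenyl group to nitrogen. C7 lies between C3 and C6 in the ring, and N9 between C3 and S8.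

The step drawn here, read from left to right, is a 1,3-dipolar cycloaddition of a nitrile sulfide to an alkyne.

For the energies, unless something else is named, an energy here is an electronic energy at B3LYP-D3(BJ)/def2-SVP in the gas phase and a barrier is counted from the complex of the two partners. For the bonds, bond orders are Wiberg bond orders in the IAO basis.

For the pairs C3 with C7 and S8 with C6, at 1% of the stretch of the path in which the bonds change, the electronic energy at B3LYP-D3(BJ)/def2-SVP in the gas phase is 10.3 kcal/mol above the complex of the two partners, with C3-C7 at 2.56 Å (bond order 0.07), S8-C6 at 3.02 Å (0.06).

Where does the transition state lie on this stretch? The transition state is reached at 21% of the stretch of the path in which the bonds change.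

How high is the climb to it? The calculation gives a barrier of 13.9 kcal/mol at B3LYP-D3(BJ)/def2-SVP in the gas phase, in electronic energy, above the complex of the two partners, alongside a barrier of 17.1 kcal/mol at ωB97M-V/def2-TZVP//B3LYP-D3(BJ)/def2-SVP in the gas phase, in electronic energy, above the complex of the two partners.

Is this transition state early or late? Early or late is judged here by the bond orders: on average the two forming bonds have come 19% of their way at the transition state (early under 40%, late over 60%), which makes it early; the place on the way, in per cent of the stretch, is a second measure. The path has a single stage.

For C3-C7 and S8-C6, the two new bonds, at 99% of the stretch of the path in which the bonds change, the electronic energy at B3LYP-D3(BJ)/def2-SVP in the gas phase is 59.5 kcal/mol below the complex of the two partners, with C3-C7 at 1.47 Å (bond order 1.18), S8-C6 at 1.89 Å (1.08). The path goes on beyond the point at 99% of that stretch: the energy there is still 13.6 kcal/mol above the minimum at the product end of the path. The whole step has a reaction energy of -73.1 kcal/mol at B3LYP-D3(BJ)/def2-SVP in the gas phase, in electronic energy, between the minima at the two ends of the path.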